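I look at the drawing first: `c12nccc(c1ccc(Cl)c2)NCCNc1n[c:4](nc(c1)C)[Cl:5].[NH2:2]CCC>>Clc1ccc2c(NCCNc3n[c:4]([NH2+:2]CCC)nc(C)c3)ccnc2c1.[Cl-:5]`. C4 bears Cl5 and has a ring nitrogen on each side. Elsewhere on that ring sit a methyl group and a secondary amine, and this amine runs through two methylene groups to a second amine on a fused ring system with a chlorine of its own. None of that carries a label. N2 sits on a propyl chain and bears two hydrogens. Between the two sides, C4-N2 forms and C4-Cl5 breaks. On the product side N2 bears a formal positive charge and Cl5 stands alone as an anion.

The drawing shows an attack by a neutral amine at a heteroaryl carbon that bears chlorine.

So what is the barrier of this step? How high is it in bare electronic energy? How far does it move when I change the kind of energy? From which zero do I count it? I take these one at a time.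

Before any number, I fix this: gas-phase electronic energy is meant, counted from the separate molecules, save where noted. The origin of coordinates and energies is the neural network potential OrbMol v2. On that footing the step has a barrier that comes to 17.4 kcal/mol above the isolated molecules, in electronic energy. The barrier is that of a single starting conformer.

Now the kind of energy. I go straight to free energy, with the low modes treated after Grimme: each vibration's entropy lies between that of a harmonic oscillator and that of a free rotor, the softer the vibration the closer to the rotor, and zero-point energy and enthalpy stay harmonic. The step now has a barrier that comes to 31.8 kcal/mol above the isolated molecules, in free energy (low modes after Grimme, 1 atm and 298 K). I note the shift: free energy instead of electronic energy lifts the barrier measured from the isolated molecules by 14.4 kcal/mol.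

Next, the zero. Two partners give me two candidates. I return to electronic energy and take the other one. The step has a barrier that comes to 22.8 kcal/mol above the complex of both partners, in electronic energy. I compare the two zeros: the electronic barrier is 5.4 kcal/mol higher from the complex of both partners than from the isolated molecules. In free energy, the same saddle point has a barrier that comes to 24.9 kcal/mol above the two partners' complex, in free energy.

Where does the step lead? It has a reaction energy of -20.0 kcal/mol between the two end minima, with the products together as an ion pair (the zero here is the complex, not the separate molecules), in electronic energy. The potential mimics ωB97M-V in def2-TZVPD. The energy of the saddle point was lowered by three tenths of a kcal/mol, to match DFT on steps of this kind.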